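`C[C:1](C)([C:3](N)=O)[CH2:9][OH:6]`

Which bonds among C1, C3, C9 and O6 have to be made and broken in `C[C:1](C)([C:3](N)=O)[CH2:9][OH:6]>>C[C:1](C)=[CH2:9].N[C:3](=O)[OH:6]`? The steps of one class all share one pattern of changing bonds between the same elements; in this step a carbon-oxygen bond forms, a carbon-carbon bond breaks, a carbon-oxygen bond breaks and a carbon-carbon single bond becomes a double bond; the members are steps that start from one molecule, taken from two public data sets and computed anew. For the class it counts which bonds change and which of them share an atom, nothing else in the molecule; no member has more than 10 non-hydrogen atoms.

What is the starting molecule? It is a primary amide whose carbonyl carbon, C3, is bound to C1, a quaternary carbon. Besides C3, C1 bears two methyl groups and the methylene carbon C9. C9 carries the hydroxyl group through O6, and O6 carries one hydrogen. C3 bears the amide nitrogen and the carbonyl oxygen. As drawn, O6 stands three bonds away from C3, along the chain through C9 and C1.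

Which partners change? C1-C3 breaks, and C9-O6 breaks. The new bond C3-O6 forms. One molecule becomes two.

What shape do the reacting atoms take at the saddle point? There, C1, C3, O6 and C9 form a ring of four atoms.

What is new in the products? C1-C9 rises to a double bond, and that fragment is isobutene, with C9 as its methylene end. C3 now bears O6 as a hydroxyl group beside the nitrogen and the carbonyl oxygen, and that fragment is carbamic acid.

Both barriers count from the minimum at the reactant end of the path, at B3LYP-D3(BJ)/def2-SVP, with geometries and harmonic frequencies of that level, as an ideal gas at 298.15 K and 1 atm; in this class one molecule passes through the saddle point. A Gibbs free energy of activation adds to the electronic barrier the changes in zero-point energy, thermal enthalpy and, times minus the temperature, entropy. In free energy the barrier of this step reads 71.8 kcal/mol, in electronic energy 75.0 kcal/mol: they differ by the correction, -3.2 kcal/mol. Over 325 counted steps of the class: a median correction of -2.8 kcal/mol, -4.6 kcal/mol to -1.5 kcal/mol for four in five; this step's correction lies inside that range. With only the electronic barrier of a further step in hand: take off 2.8 kcal/mol, keep 1.8 kcal/mol as margin; at least four of five counted steps lay inside. Checked on this step itself: 72.2 kcal/mol from the rule, 71.8 kcal/mol from the calculation, a distance of 0.4 kcal/mol, inside the margin.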